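Bonds to make and break, read off `C[Si](C)(C)C[C:1]1=[CH:2][CH2:6][CH2:5]1>>C[Si](C)(C)C[C:1]([CH:2]=[CH2:6])=[CH2:5]`: C6-C5 has to break, and the other three changes are changes of bond order, at C6-C2, C1-C5 and C2-C1.

The step drawn here, read from left to right, is an electrocyclic ring opening of a cyclobutene.

The reactant first. Its four-membered carbon ring runs C1, C2, C6, C5 and back to C1, with the double bond between C1 and C2. C1 is the substituted alkene carbon: outside the ring it carries a methylene group, and that methylene is attached to a silicon atom bearing three methyl groups. C2, the other alkene carbon, carries one hydrogen and nothing else outside the ring. C6 and C5 are ring methylenes with two hydrogens each, and neither has a substituent. They are joined by the single bond C6-C5, the ring bond opposite the double bond. The trimethylsilylmethyl group therefore stands on an alkene carbon, directly next to C5.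

Now the changes. C6-C5 breaks. C6-C2 rises to a double bond. C1-C5 rises to a double bond. C2-C1 drops to a single bond. The product is an open-chain diene with the ring gone: the double bonds C1-C5 and C6-C2 are new, C5 and C6 are now terminal methylene ends, C2 still bears its hydrogen, and C1 bears the trimethylsilylmethyl group at an inner position of the chain. The silicon atom and its three methyl groups are bonded the same way on both sides.

Gas phase, electronic energies, barriers from the reactant at its lowest located minimum; the geometries come from B3LYP-D3(BJ)/def2-SVP. 36.1 kcal/mol at B3LYP-D3(BJ)/def2-SVP, 33.9 kcal/mol at B3LYP-D3(BJ)/def2-TZVP: this step's barrier moves by -2.2 kcal/mol between the two. Of its class 208 steps are computed alike: for them that move has a median of -2.1 kcal/mol, and eight of ten lie between -2.4 kcal/mol and -1.6 kcal/mol: this step lies inside that span. The barrier at B3LYP-D3(BJ)/def2-SVP with the class's median added came within 0.5 kcal/mol of the barrier at B3LYP-D3(BJ)/def2-TZVP in eight of ten or more of these steps: allow for as much on a next step of the class. This step's own sum, 34.0 kcal/mol, misses its barrier at B3LYP-D3(BJ)/def2-TZVP by 0.1 kcal/mol: within the allowance; without the median added the miss is 2.2 kcal/mol; this step is one of the 208 steps counted.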